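A: Start with the drawn structures. The hydroxy member is `C[C:5](/[CH:9]=[CH:7]\O)=[CH:3]\N`, the amino member `C[C:5](/[CH:9]=[CH:7]\N)=[CH:3]\N`. Each is an open chain of four reacting carbons, C3, C5, C9 and C7. C3 bears an amino group in both, C5 bears a methyl group in both, and C7 bears the group that varies.

B: Where does the varied group sit relative to the bond changes?

A: Directly on an atom that gains a bond. C7-C3 forms and gives a four-membered ring, as in `C[C:5](/[CH:9]=[CH:7]\O)=[CH:3]\N>>C[C:5]1=[CH:9][C@@H:7](O)[C@H:3]1N`. In the same step C5-C3 drops to a single bond, C5-C9 rises to a double bond, and C7-C9 drops to a single bond.

B: What would one expect from the structures alone?

A: The forecaster reasoned that the amino group feeds its lone pair into the open chain more strongly than the hydroxy group. It reasoned that this stabilisation would be given up as C7 turns its orbital toward the new bond. The amino member should then pay the greater penalty. The forecaster also thought that two nitrogen lone pairs would repel each other across the closing gap, whereas the hydroxy proton could turn toward the nitrogen on C3 and help. It expected the hydroxy member to react more easily, by a moderate margin.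

B: State the convention for the energies.

A: Here barriers are counted from the minimum at the reactant end of the path; unless something else is named they are given in electronic energy, in the gas phase, at ωB97M-V/def2-TZVP//B3LYP-D3(BJ)/def2-SVP. On the question of which member, the blind forecast that the hydroxy member would have the lower barrier does not hold: the barrier in electronic energy above the minimum at the reactant end of the path at ωB97M-V/def2-TZVP//B3LYP-D3(BJ)/def2-SVP in the gas phase for the hydroxy member, 45.7 kcal/mol, is higher than that for the amino member, 43.8 kcal/mol.

B: And the size of the gap?

A: The blind forecast of 2.5 kcal/mol for the gap by which the hydroxy member would lie below the other, both barriers taken in electronic energy above the minimum at the reactant end of the path at ωB97M-V/def2-TZVP//B3LYP-D3(BJ)/def2-SVP in the gas phase, came out 4.4 kcal/mol too large. Member to member, the barrier in electronic energy above the minimum at the reactant end of the path at ωB97M-V/def2-TZVP//B3LYP-D3(BJ)/def2-SVP in the gas phase of the hydroxy member lies 1.9 kcal/mol above that of the amino member.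

B: Now the transition states. The varied group stands on C7. The bond to ask about is the one that closes the ring.

A: For that, the bond orders are of Wiberg's kind, in the IAO basis, at B3LYP-D3(BJ)/def2-SVP. In the calculation, the share of its change in bond order that C3-C7 has made at the transition state of the amino member, 49%, and the share of its change in bond order that C7-C3 has made at the transition state of the hydroxy member, 50%, are about the same.

B: And the position of the saddle point along the path?

A: By the computed bond orders, the transition state is central in both members.

B: Where does the step end?

A: At the cyclobutene, the reaction energy in electronic energy between the minima at the two ends of the path at ωB97M-V/def2-TZVP//B3LYP-D3(BJ)/def2-SVP in the gas phase for the hydroxy member, 10.2 kcal/mol, is lower than that for the amino member, 11.6 kcal/mol.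

B: What do the barriers look like at the geometry's own level?

A: The hydroxy member has a 45.9 kcal/mol barrier in electronic energy above the minimum at the reactant end of the path at B3LYP-D3(BJ)/def2-SVP in the gas phase for the hydroxy member. The amino member has a 43.5 kcal/mol barrier in electronic energy above the minimum at the reactant end of the path at B3LYP-D3(BJ)/def2-SVP in the gas phase for the amino member.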